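`C[C:5](=[O:3])[C:8](CC#N)=[C:2]=[O:1].CS(=O)(=O)/[N:6]=[CH:7]/C>>CS(=O)(=O)[N:6]1[C:2](=[O:1])[C:8](CC#N)=[C:5](C)[O:3][C@@H:7]1C`

`C[C:5](=[O:3])[C:8](C(F)F)=[C:2]=[O:1].CS(=O)(=O)/[N:6]=[CH:7]/C>>CS(=O)(=O)[N:6]1[C:2](=[O:1])[C:8](C(F)F)=[C:5](C)[O:3][C@@H:7]1C`

One class holds both reactions shown: taken from left to right as drawn, either one is a [4+2] cycloaddition of an alpha-oxoketene with an imine to a 2,3-dihydro-1,3-oxazin-4-one.

The cyanomethyl member and the difluoromethyl member share the imine on the left-hand side, with a methylsulfonyl group on N6 and a methyl group on C7, and they share the acetyl unit of the alpha-oxoketene, C5 with its oxygen O3 and its methyl group. In each member the left-hand side holds two molecules: the imine and an alpha-oxoketene whose central carbon C8 is bonded to C5 and to the ketene carbon C2, which carries O1. The right-hand side of each is one molecule with a six-membered ring. Two bonds are new: O3-C7 forms between the acetyl oxygen and the imine carbon, and C2-N6 forms between the ketene carbon and the imine nitrogen. The ring holds N6, C2, C8, C5, O3 and C7 in that sequence. O3-C5 drops to a single bond, as do C8-C2 and C7-N6, while C5-C8 rises to a double bond. The one change from member to member is the group on C8: in the cyanomethyl member a methylene carbon bonded to C8, with the cyano group one atom further off, and in the difluoromethyl member a carbon bonded to C8 that bears both fluorines. On the left-hand side this group sits on the central carbon of the alpha-oxoketene; on the right-hand side it sits on the same atom, outside the ring. In each member it stands on an atom whose bonds change, next to C5 and next to C2, one end of a new bond.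

The level B3LYP-D3(BJ)/def2-SVP and the gas phase are common to the four reaction energies; either member's reaction energy is a difference between the separate, relaxed molecules of the two sides: right-hand side less left-hand side; lower means more negative or less positive, and a lower member is named only where the two differ by more than 1.0 kcal/mol; the four numbers rest on the structures optimised at B3LYP-D3(BJ)/def2-SVP, on which the harmonic frequencies are computed at the same level; free energy is meant at 298.15 K, with each molecule as an ideal gas at 1 atm; a product that is one molecule has less free motion than the two reactants had, and only the free energy counts that loss of entropy. The cyanomethyl member's reaction energy in electronic energy amounts to -42.4 kcal/mol, the difluoromethyl member's to -41.9 kcal/mol: a difference of 0.5 kcal/mol, too close to call. The cyanomethyl member has a reaction energy of -21.9 kcal/mol in free energy, the difluoromethyl member one of -19.4 kcal/mol, so that the cyanomethyl member lies 2.5 kcal/mol lower. The difference, the difluoromethyl member's reaction energy less the cyanomethyl member's, is what a formal exchange would cost or give: the difluoromethyl member's reaction forwards together with the cyanomethyl member's backwards. The shifts from electronic energy to free energy are +20.5 kcal/mol (the cyanomethyl member) and +22.5 kcal/mol (the difluoromethyl member); with its sign, the difference is +0.5 kcal/mol before and +2.5 kcal/mol after the change, 2.0 kcal/mol apart. For this class the count runs over 40 pairs, which draw on 35 reactions: a pair's difference changes by a median of 0.4 kcal/mol, against 20.2 kcal/mol for a reaction energy alone, both as sizes; in eight pairs out of ten the change is 1.0 kcal/mol or less; ranking is possible in electronic energy for 29 pairs: in free energy the ranking comes out the same in 26, opposite in none, too close to call in 3; the pairs counted for the class include this pair. In the case of one more pair from this class, take the difference as it stands in electronic energy and use that value in free energy: eight pairs out of ten stay within 1.0 kcal/mol; of the 29 ranked pairs the ranking survives in 26; for a single reaction energy the median shift is 20.2 kcal/mol: at least twice a difference's 0.4 kcal/mol; the counts compare one setting with the other and give no verdict on the harmonic treatment. In this pair the difference changes by 2.0 kcal/mol, outside the rule's 1.0 kcal/mol; in electronic energy no lower member can be named, while in free energy the cyanomethyl member lies lower.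

How often such an estimate holds was counted on some computed cases of the class; for further cases it may hold less often.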